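Look at what is drawn, class, before any energy comes up. Here is the first reaction: `COc1ccc([B:4](C)[CH2:7][C:1]#[N:3])cc1>>COc1ccc([B:4](C)[N:3]=[C:1]=[CH2:7])cc1`. Here is the second: `CC(C)[B:4](C)[CH2:7][C:1]#[N:3]>>CC(C)[B:4](C)[N:3]=[C:1]=[CH2:7]`. Which groups sit on the reacting atoms? Boron, B4, carries a methyl group, the methylene carbon C7 and one further group: 4-methoxyphenyl in the first reaction, isopropyl in the second. C7 is joined to the nitrile carbon C1, and C1 to the nitrile nitrogen N3. What has to happen? B4-N3 forms and B4-C7 breaks in the same step. C7-C1 rises to a double bond, and the triple bond C1-N3 ends as a double bond. The one thing you change is the group on B4, directly on the atom that gains one bond and loses another.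

What would you expect from the structures alone? The forecaster reasoned that the barrier would hang on the availability of the empty p orbital of boron. It reasoned that an isopropyl group would leave that orbital free for N3. The forecaster argued that the 4-methoxyphenyl ring would donate into the orbital and stabilise the reactant. It expected that stabilisation to be forfeited in the transition state with the ring twisted out of conjugation. The forecaster concluded that the isopropyl member would have the lower barrier, and it guessed the size of the gap as well.

Unless something else is named, an energy here is an electronic energy at ωB97M-V/def2-TZVP on geometries from B3LYP-D3(BJ)/def2-SVP in the gas phase and a barrier is counted from the reactant at its lowest located minimum. The blind forecast that the isopropyl member would have the lower barrier holds: the barrier in electronic energy above the reactant at its lowest located minimum at ωB97M-V/def2-TZVP//B3LYP-D3(BJ)/def2-SVP in the gas phase for the 4-methoxyphenyl member, 28.9 kcal/mol, is higher than that for the isopropyl member, 27.4 kcal/mol. As for the size of the gap, the blind forecast of 2.0 kcal/mol for the gap by which the isopropyl member would lie below the other, both barriers taken in electronic energy above the reactant at its lowest located minimum at ωB97M-V/def2-TZVP//B3LYP-D3(BJ)/def2-SVP in the gas phase, came out 0.5 kcal/mol too large, which counts as a hit. Read from one member to the other, what has the group on B4 done to the barrier? The barrier in electronic energy above the reactant at its lowest located minimum at ωB97M-V/def2-TZVP//B3LYP-D3(BJ)/def2-SVP in the gas phase of the 4-methoxyphenyl member lies 1.5 kcal/mol above that of the isopropyl member.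

Now open the two transition states. Take the bond that breaks, B4-C7, the one you lose from the atom you changed. The bond orders are of Wiberg's kind, in the IAO basis, at B3LYP-D3(BJ)/def2-SVP. How far has this bond come? The share of its change in bond order that B4-C7 has made at the transition state of the 4-methoxyphenyl member, 58%, is smaller than that at the transition state of the isopropyl member, 66%. And the bond that forms, B4-N3? The two members are about the same in the mean share of their change in bond order that the two forming and breaking bonds have made, the share of its change in bond order that B4-N3 has made and the synchronicity, all at the transition state. Where on the path do the two saddle points stand? The transition state is central in both members. Where does the step end? The reaction energy in electronic energy between the reactant and the product, each at its lowest located minimum at ωB97M-V/def2-TZVP//B3LYP-D3(BJ)/def2-SVP in the gas phase for the isopropyl member, 1.1 kcal/mol, and that for the 4-methoxyphenyl member, 0.7 kcal/mol, are about the same. Finally, set this beside the two barriers you have already seen: the barrier in electronic energy above the reactant at its lowest located minimum at B3LYP-D3(BJ)/def2-SVP in the gas phase for the isopropyl member, 27.2 kcal/mol, is lower than that for the 4-methoxyphenyl member, 29.8 kcal/mol.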